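Looking at `C(CC[N:1]([C@H](C)[C@H]1CCN(C1)c1c(cc2c(n(cc(C(O)=O)c2=O)C2CC2)c1C(F)(F)F)F)C)[CH2:9][Br:2]>>c1c(F)c(N2CC[C@H]([C@H]([N+:1]3(C)CCC[CH2:9]3)C)C2)c(c2n(C3CC3)cc(C(O)=O)c(=O)c12)C(F)(F)F.[Br-:2]`, the forecaster reasoned that a neutral molecule becoming a separated cation and anion should have to build up charge. What happens here is a displacement of bromide by an amine of the same chain, which closes a ring. We read the drawing ourselves: N1 carries a methyl group, a branched side chain and a chain of four carbons, and the terminal carbon of that chain, C9, bears Br2. In the product N1 and C9 are bonded in a ring, N1 bears a positive charge, and bromide stands apart.

The forecaster argued that in the gas phase only the attraction between the ammonium centre and the departing bromide would stabilise that charge. It expected the barrier to carry that cost. The forecaster thought that the tether would bring the nitrogen to C9 with no association penalty. It expected bromide to leave easily and the nitrogen to be fairly electron rich, and both should lower the cost. The forecaster reasoned too that the forming ring could not quite allow a collinear approach, and that the branched substituent on N1 should add cost. It judged the large core too remote to change the picture much. For the lengths, the forecaster reasoned that in the gas phase the bromide would have to be pulled well away before the charge found enough support. The nitrogen should be close to C9 at the transition state. The forecaster concluded with one figure for the barrier and one length for each of N1-C9 and C9-Br2.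

We turn now to the calculation. The origin of the energies and coordinates is OrbMol v2 (a neural network potential). Barriers count from the minimum at the start of the path, in gas-phase electronic energy. How high is the barrier for this ring closure? The reactant faces a 26.0 kcal/mol barrier. The blind forecast of 22.0 kcal/mol for the barrier proved 4.0 kcal/mol too low. The whole step carries a reaction energy of 12.1 kcal/mol from one end of the path to the other, where the products stay together as an ion pair. The path began from a single starting conformer.

Next we look at the geometry, where N1-C9 and C9-Br2 both change. The bond orders are Wiberg's, by GFN2-xTB. How far have the two bonds changed at the saddle point? We write down N1-C9 with a bond order of 0.36 in the transition structure, beside C9-Br2 with a bond order of 0.52.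

Now the lengths, with the bond that breaks. On the board go a C9-Br2 distance of 1.95 Å at the reactant end of the path and a C9-Br2 distance of 2.51 Å at the saddle. The guess of 2.60 Å for C9-Br2 came out 0.09 Å too long. For the bond that forms we set an N1-C9 distance of 1.54 Å at the path's end beside N1-C9 of length 2.01 Å at the transition state. The forecast of 2.05 Å for N1-C9 came out 0.04 Å too long. The potential aims to copy ωB97M-V/def2-TZVPD. The uphill reaction energy belongs to the gas phase. A polar solvent stabilises the ammonium and bromide ions, and there such a ring closure runs downhill.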